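What can be read off the drawing before any number is asked for? The reactant `O[C:2]1=[CH:9][CH:3](O)[C:5](=[O:4])[CH:7]=[CH:8]1` is a six-membered carbon ring. C5 carries the carbonyl oxygen O4. Its neighbour C3 is a saturated carbon bearing a hydroxyl group and one hydrogen. C2 carries the second hydroxyl group and is drawn with a double bond to C9, the atom that links it to C3. The other drawn double bond lies between C7 and C8. The product `O[C:2](=[CH:8]/[CH:7]=[C:5]=[O:4])/[CH:9]=[CH:3]\O` is an open chain. The ring bond C3-C5 breaks. C3-C9 rises to a double bond, C2-C9 drops to a single bond, C2-C8 rises to a double bond, C7-C8 drops to a single bond, and C5-C7 rises to a double bond, so C5 ends doubly bonded both to C7 and to O4. No hydrogen changes its place. At the transition state the reacting atoms form a ring of six atoms.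

What would one expect from the structures alone? The forecaster reasoned that the hydroxyl group on C3 would feed its lone pair into the developing pi system as the bond lengthens, and that this should reduce the cost of opening. The forecaster judged the cumulated end at C5 to be a costly group to make, so that the opening should run uphill in energy. From that the forecaster inferred that the transition state should come late. Weighing the cost against the help from the hydroxyl group, it reasoned that the two would settle on a middling barrier. The forecaster argued that only one bond cleaves while the electrons reorganise, and that the path should therefore run in one stage.

Two conventions have to be fixed ahead of the numbers. For the bonds, by bond order is meant the Wiberg bond order in the IAO basis. For the energies, what follows is electronic energy at B3LYP-D3(BJ)/def2-SVP in the gas phase wherever nothing else is named, with each barrier counted from the minimum at the reactant end of the path.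

Where do the atoms stand near the reactant end of the stretch, and what has been paid there? In the calculation, 4% into the stretch of the path in which the bonds change, the electronic energy at B3LYP-D3(BJ)/def2-SVP in the gas phase stands at 14.7 kcal/mol above the minimum at the reactant end of the path; C3-C5 is 1.62 Å long (bond order 0.88).

How high is the top? The path culminates in a 39.2 kcal/mol barrier in electronic energy above the minimum at the reactant end of the path at B3LYP-D3(BJ)/def2-SVP in the gas phase. A single-point energy on the same geometries gives a 45.4 kcal/mol barrier in electronic energy above the minimum at the reactant end of the path at ωB97M-V/def2-TZVP//B3LYP-D3(BJ)/def2-SVP in the gas phase. Against these heights, the blind forecast of 28.0 kcal/mol for the barrier in electronic energy above the minimum at the reactant end of the path at B3LYP-D3(BJ)/def2-SVP in the gas phase was 11.2 kcal/mol too low.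

Where on the stretch does that top lie? By the computed bond changes, the transition state comes at 54% of the stretch of the path in which the bonds change. As to its position, the blind forecast that the transition state would be late holds: judged by how far the bond changes have come, the transition state is late.

What remains to be looked at is the product end: the separation of C3 from C5 and the energy there. Near the close of the stretch, 99% into the stretch of the path in which the bonds change, the electronic energy at B3LYP-D3(BJ)/def2-SVP in the gas phase stands at 26.5 kcal/mol above the minimum at the reactant end of the path; C3-C5 is 2.51 Å long (bond order 0.06).

Is there any break in the course of the bond changes between the two ends? The blind forecast that the path would run in one stage holds: along the path the bonds change in one stage.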